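Here is the drawing: `[CH:4](COc1c(c(Cl)cc(c1)Cl)/C=C/[C@H]1OC(C[C@H](O)C1)=O)=[CH2:1].C1([C:5]#[N+:2][O-:7])CCCCC1>>c1(Cl)c(/C=C/[C@H]2OC(C[C@@H](C2)O)=O)c(cc(Cl)c1)OC[C@@H:4]1[CH2:1][C:5](C2CCCCC2)=[N:2][O:7]1`. The forecaster thought this terminal alkene should react as an unactivated one. It reasoned that a methylene group insulated the ether oxygen, which would exert only a mild inductive pull. The forecaster was shown the structures, the bonds that change, the method and the questions, and no number.

I fix the labels now. C1 and C4 are the alkene carbons. C1 is the terminal one. C5 and O7 are the two ends of the nitrile oxide, with N2 between them. In the product, C1-C5 and C4-O7 are new bonds.

This is a cycloaddition of a nitrile oxide to a terminal alkene.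

Now I go back to the forecaster and the height of the barrier. The forecaster judged that simple nitrile oxides with simple alkenes gave a baseline. It reasoned that the large polar substrate could bind the nitrile oxide. It thought this binding would be partly given up at the transition state. That should raise the barrier somewhat.

Then the lengths. The forecaster reasoned that a strongly exothermic step should have an early transition state. It expected both new bonds to be long there. It expected the carbon-carbon bond to be the shorter one. It reasoned that the nitrile oxide carbon and the unhindered terminal carbon would overlap well. It expected the oxygen end to close later, since the substituted carbon seemed slightly more hindered.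

I have those guesses in hand. Now I need real numbers.

The zero is the complex of the two partners, with gas-phase electronic energy. Both geometries and energies stem from OrbMol v2, which is a neural network potential. The potential approximates ωB97M-V/def2-TZVPD. A small network trained on related steps at the potential's target DFT level corrected both geometries and energies.

My first question is the height. The calculation shows a 17.5 kcal/mol barrier. The blind guess of 16.0 kcal/mol for the barrier came out 1.5 kcal/mol too low. The barrier counts from one conformer and arrangement of the partners, and a lower one is not ruled out.

I note the energy of the whole step too. The two sides differ by an energy of reaction of -42.2 kcal/mol between the path's two minima.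

Next, how far has each bond come? The charges and the Wiberg bond orders are from GFN2-xTB. The two new bonds show C1-C5 with a bond order of 0.27 at the saddle point and C4-O7 with a bond order of 0.19. Inside the partners I read C1-C4 with a bond order of 1.69, C5-N2 with a bond order of 2.12 and N2-O7 with a bond order of 1.33.

Now the geometry. The finished ring has C1-C5 at 1.51 Å at the product end and C4-O7 at 1.44 Å at the path's end.

I turn to the saddle point and take the carbon end. The computed structure shows a C1-C5 length of 2.16 Å in the transition state. The forecast of 2.24 Å for C1-C5 turned out 0.08 Å too long.

One length remains, at the oxygen end. Here I find a C4-O7 distance of 2.27 Å in the transition structure. The guess of 2.42 Å for C4-O7 came out 0.15 Å too long. A hydrogen bond that is not drawn joins a hydroxyl hydrogen to O7 at all three points.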